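Look at the two molecules in front of you. Take `o1[cH:4][cH:9][cH:5][cH:8]1` to begin with: a five-membered furan ring in which C4 and C8 flank the oxygen and carry hydrogen alone, while C9 and C5 complete the ring between them. Now take `O=C/[CH:3]=[CH:6]/c1ccco1`. What sits on its reacting atoms? C3 carries the aldehyde group, C6 carries a furan ring of its own, and a double bond joins C3 to C6. The two ends of that double bond bear different groups.

What has to happen? Read it off `o1[cH:4][cH:9][cH:5][cH:8]1.O=C/[CH:3]=[CH:6]/c1ccco1>>O=C[C@@H:3]1[C@H:4]2O[C@H:8]([CH:5]=[CH:9]2)[C@H:6]1c1ccco1`. Two bonds form, C4-C3 and C8-C6. C3-C6 drops to a single bond. C4-C9 and C5-C8 drop to single bonds as well, and C9-C5 rises to a double bond. Count the reacting atoms, C3, C4, C9, C5, C8 and C6, and you have a ring of six atoms at the transition state, with the aldehyde carbonyl group s-cis to the reacting C3-C6 double bond on both paths.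

Where, then, is the fork? The bonds are the same on both paths, and the paths go by name. The endo path ends at `O=C[C@H]1[C@H](c2ccco2)[C@H]2C=C[C@@H]1O2`, the exo path at `O=C[C@H]1[C@H](c2ccco2)[C@@H]2C=C[C@H]1O2`. So you have three questions to keep in mind. How high is each barrier? Does one path stand clear of the other? And at each transition state, which of the two new bonds has come further?

You need a convention for the energies: barriers are counted from the separated molecules; unless something else is named they are given in electronic energy, in the gas phase, at ωB97M-V/def2-TZVP//B3LYP-D3(BJ)/def2-SVP.

How high, then? In the calculation, the barrier in electronic energy above the separated molecules at ωB97M-V/def2-TZVP//B3LYP-D3(BJ)/def2-SVP in the gas phase on the endo path, 21.1 kcal/mol, and that on the exo path, 21.5 kcal/mol, are about the same. And the gap between the two? The barrier in electronic energy above the separated molecules at ωB97M-V/def2-TZVP//B3LYP-D3(BJ)/def2-SVP in the gas phase of the exo path and that of the endo path lie 0.4 kcal/mol apart, which counts as about the same. What is the verdict? The endo path and the exo path lie too close to name a winner.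

Now turn to the transition states themselves, and fix the terms for that: by bond order is meant the Wiberg bond order in the IAO basis, by charge the IAO charge, at B3LYP-D3(BJ)/def2-SVP. Where do they stand along the path? The transition state is central in both paths. How do the forming bonds and the charges on the four bonding carbons compare? The two paths are about the same in the mean share of their change in bond order that the two forming bonds have made, the charge on C4, the charge on C8, the charge on C3 and the charge on C6, all at the transition state.

What differs, then? Ask how evenly the two new bonds grow. The synchronicity at the exo transition state, 0.84, is larger than that at the endo transition state, 0.78. Remember what sits where: C6 carries the furan ring, C3 the aldehyde group. Which of the two new bonds has come further? At the endo transition state, C8-C6 is further along than C4-C3, and C8-C6 is further along than C4-C3 at the exo transition state.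

What of the two products? For these, the reaction energy in electronic energy between the separate, relaxed molecules of the two sides at ωB97M-V/def2-TZVP//B3LYP-D3(BJ)/def2-SVP in the gas phase on the endo path, -6.0 kcal/mol, and that on the exo path, -6.7 kcal/mol, are about the same. Lay one further pair beside the barriers you already have: the barrier in electronic energy above the separated molecules at B3LYP-D3(BJ)/def2-SVP in the gas phase on the endo path, 20.0 kcal/mol, and that on the exo path, 20.7 kcal/mol, are about the same.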